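Student: What does this reaction do to the ring, starting from the molecule as drawn?

Tutor: Start at the reactant end of the path, with the reaction as drawn: `CC(C)c1ccc(-[c:8]2[n:5][s:2][c:3](=O)[o:6]2)s1>>CC(C)c1ccc([C:8]#[N+:5][S-:2])s1.O=[C:3]=[O:6]`. Let us read the left side atom by atom. The reactant holds a five-membered ring made of C8, N5, S2, C3 and O6. C8 is joined to N5 and to O6, and it carries the thiophene ring with its isopropyl group. N5 is joined to S2, S2 to C3, and C3 to O6. C3 also bears an oxygen outside the ring, as a carbonyl group. At this end of the path, each of these ring bonds stands as drawn.

Now read the right side. There are two separate molecules there. One holds C3, O6 and the carbonyl oxygen, which stays on C3. The other holds C8, N5 and S2 in a chain, and the thiophene ring with its isopropyl group is still attached to C8. Two ring bonds have to break to get from left to right: C8-O6 and S2-C3. On the right, C8-N5 is drawn as a triple bond and C3-O6 as a double bond.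

As drawn, from left to right, this step is a loss of carbon dioxide from a 1,3,4-oxathiazol-2-one to a nitrile sulfide.

What the drawing leaves open is where the transition state lies, and in what sequence the two breaking bonds change. For that we follow the path, and we need a common footing. Unless something else is named, an energy here is an electronic energy at B3LYP-D3(BJ)/def2-SVP in the gas phase, and a barrier is counted from the minimum at the reactant end of the path. For the bonds, the bond orders are of Wiberg's kind, in the IAO basis.

Look at the two ring bonds C8-O6 and S2-C3: at 25% of the stretch of the path in which the bonds change the electronic energy at B3LYP-D3(BJ)/def2-SVP in the gas phase is 25.4 kcal/mol above the minimum at the reactant end of the path, with C8-O6 at 1.77 Å (bond order 0.62), S2-C3 at 2.00 Å (0.78).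

Now for the top of the path. Where does the transition state lie? The transition state lies at 48% of the stretch of the path in which the bonds change. The calculation puts the climb to it at a barrier of 33.6 kcal/mol in electronic energy above the minimum at the reactant end of the path at B3LYP-D3(BJ)/def2-SVP in the gas phase. Beside it stands a barrier of 41.5 kcal/mol in electronic energy above the minimum at the reactant end of the path at ωB97M-V/def2-TZVP//B3LYP-D3(BJ)/def2-SVP in the gas phase.

How far have the bond changes come there? Judged by how far the bond changes have come at the transition state, 62% on average (under 40% early, over 60% late), the transition state is late; the per cent of the stretch says where it lies on the way, which is another measure.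

And do the two ring bonds change together or one after the other? Along the path C8-O6 changes before S2-C3.

Where does each of them reach its midpoint? C8-O6 is half changed at 32% of the stretch of the path in which the bonds change, and S2-C3 is half changed at 49% of that stretch. At the transition state, S2-C3 is less advanced than C8-O6. The path has a single stage.

Return to C8-O6 and S2-C3: at 76% of the stretch of the path in which the bonds change the electronic energy at B3LYP-D3(BJ)/def2-SVP in the gas phase is 27.0 kcal/mol above the minimum at the reactant end of the path, with C8-O6 at 2.31 Å (bond order 0.06), S2-C3 at 2.46 Å (0.24).

The point at 76% of that stretch is not the path's end: its energy stands 19.2 kcal/mol above the minimum at the product end of the path. The calculation gives a reaction energy of 7.8 kcal/mol in electronic energy between the minima at the two ends of the path at B3LYP-D3(BJ)/def2-SVP in the gas phase. On the same geometries the more reliable ωB97M-V/def2-TZVP gives this step a reaction energy of +17.6 kcal/mol.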